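Two bonds are at stake in `O=C(C[C:2](=[O:3])[CH2:1][SiH3:4])C(F)(F)F>>O=C(C[C:2]([O:3][SiH3:4])=[CH2:1])C(F)(F)F`: Si4-O3 forms and Si4-C1 breaks. As drawn, from left to right, this step is a 1,3-shift of a silyl group from carbon to oxygen. The reactant, `[O:3]=[C:2]([CH2:1][SiH3:4])CC(=O)C(F)(F)F`, is an open-chain diketone. Its two carbonyl carbons are joined through one methylene group. One of them, C2, carries O3 as its carbonyl oxygen, and the other carries a trifluoromethyl group. C2 is also bonded to C1, a methylene carbon with two hydrogens. C1 holds the silyl group, whose silicon, Si4, bears three hydrogens. In the reactant, O3 is bonded to C2 alone. Si4 passes from C1 to O3, the two ends of the three-atom chain C1, C2, O3. The product, `[CH2:1]=[C:2](CC(=O)C(F)(F)F)[O:3][SiH3:4]`, is a silyl enol ether with its ketone carbonyl next to the trifluoromethyl group. In this molecule O3 bridges C2 and Si4, and C1 is a terminal methylene carbon with two hydrogens. C1-C2 rises to a double bond, and C2-O3 drops to a single bond. The two sides are neutral isomers, each a single molecule. The energies are electronic, in the gas phase; a reaction energy is the difference between the reactant and the product, each at its lowest located minimum; both levels are run on one set of geometries, from B3LYP-D3(BJ)/def2-SVP. This step's reaction energy is -6.0 kcal/mol at B3LYP-D3(BJ)/def2-SVP and -8.2 kcal/mol at B3LYP-D3(BJ)/def2-TZVP; the shift is -2.2 kcal/mol. Among the 203 steps counted for this class, the median shift is -2.5 kcal/mol, with eight of ten between -3.3 kcal/mol and -1.8 kcal/mol; this step is among those counted and lies inside that span. With a further step of this class in hand, its reaction energy at B3LYP-D3(BJ)/def2-SVP less 2.5 kcal/mol stands for the one at B3LYP-D3(BJ)/def2-TZVP, allowing 0.8 kcal/mol, as far as that span reaches from the median; it is the shift's spread that the margin measures: how near either level comes to the true value is another matter. This step by the rule: -6.0 kcal/mol less 2.5 kcal/mol comes to -8.5 kcal/mol; the calculation at B3LYP-D3(BJ)/def2-TZVP has -8.2 kcal/mol, a gap of 0.3 kcal/mol, inside the margin.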